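The bonds to make in `COC(=O)[N-:8][N+:6](C)=[CH2:7].O=C[CH:1]=[CH2:4]>>COC(=O)[N:8]1[N:6](C)[CH2:7][C@H:1](C=O)[CH2:4]1` are C7-C1 and N8-C4, and C7-N6 and C1-C4 each drop to a single bond.

Start with the left partner, `[CH2:7]=[N+:6](C)[N-:8]C(=O)OC`. Three of its atoms take part: N8, N6 and C7. N8 carries the methoxycarbonyl group and a formal minus charge. N6 carries a methyl group and a formal plus charge, and it is double-bonded to C7, a methylene end. The right partner, `[CH2:4]=[CH:1]C=O`, brings two atoms: C1, which carries the aldehyde group, and C4, the methylene end of the carbon-carbon double bond.

Lay the two partners side by side and the drawing fixes the pairing: C7 joins C1, and N8 joins C4. The carbon with the aldehyde group ends up bonded to carbon, and the methylene end C4 ends up bonded to nitrogen. Three atoms from one partner and two from the other close a five-membered ring, `COC(=O)[N:8]1[CH2:4][C@@H:1](C=O)[CH2:7][N:6]1C`, made up of N8, N6, C7, C1 and C4.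

Now check what each atom keeps. The nitrogen-nitrogen bond stays, and N8 and N6 keep the methoxycarbonyl and methyl groups. The formal charges on the two nitrogens are gone in the ring. C1 keeps its aldehyde group and now holds four different groups, and the product is drawn with one configuration there. The ester and aldehyde groups take no part in the bond changes as drawn.

The arrow runs straight from the two partners to the ring, as one step. The saddle point for this step is the exo one, with the aldehyde carbonyl group s-trans to the C1-C4 double bond. How high is the climb to it?

Energies are electronic, at B3LYP-D3(BJ)/def2-SVP; the barrier is counted from the complex of the two partners; each number in a solvent rests on single points at the gas-phase geometries and is set against the gas phase; 0.5 kcal/mol or less counts as about the same. The calculation gives this step a barrier of 4.1 kcal/mol in the gas phase. In acetonitrile the barrier moves down 0.1 (conductor-like model) and down 0.3 (SMD), in toluene 0.0 and down 0.4, in kcal/mol: all four lie within 0.5 and count as about the same as in the gas phase. The charges are IAO charges. The labelled atoms are N8, N6 and C7 of the left partner and C1 and C4 of the right partner, and at them C7-C1 and N8-C4 form and C7-N6 and C1-C4 each drop to a single bond. Signs aside, the labelled atoms bear 0.19 e less charge at the transition state than at the reactant end of the path. In every 100 of the 7,221 steps computed alike whose labelled atoms bear over 0.10 e less charge, signs aside, at the transition state, acetonitrile in the conductor-like model lowers the barrier in 31, raises it in 32 and leaves it about the same in 37: this step belongs to the 37 with about the same barrier; in SMD acetonitrile leaves this step's barrier about the same.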